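`C[C:2]1(C)[CH:6]=[CH:9][CH:4]=[C:3](c2ccccn2)[S:7]1`

Two methyl groups sit on C2, the saturated ring carbon bonded to S7, and a pyridyl group sits on C3, the other ring neighbour of S7. The ring of the reactant has six members and holds two double bonds. C6 and C9 share one of them, and C4 and C3 share the other. The reaction as drawn is `C[C:2]1(C)[CH:6]=[CH:9][CH:4]=[C:3](c2ccccn2)[S:7]1>>C[C:2](C)=[CH:6]/[CH:9]=[CH:4]\[C:3](c1ccccn1)=[S:7]`. As drawn, from left to right, this step is a six-electron ring opening of a 2H-thiopyran, in which the bond from sulfur to the saturated ring carbon breaks, to an open-chain thiocarbonyl compound with a cis middle double bond. Read from the drawing, S7-C2 breaks. S7-C3 rises to a double bond, C2-C6 rises to a double bond and C9-C4 rises to a double bond. C6-C9 drops to a single bond, and C4-C3 drops to a single bond. On the right-hand side C2 still carries its two methyl groups, now at the end of a double bond, and C3 carries the pyridyl group beside the thiocarbonyl sulfur.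

From the structures the forecaster concluded that the opening would pass through one cyclic transition state with no intermediate, and it inferred that the path would run in one stage. The forecaster thought that a thiocarbonyl group would be a poor pi bond and that the product would lie above the reactant. The forecaster concluded that the transition state would therefore be late. The forecaster reasoned that the weak sulfur bond would lower the barrier, while the poor thiocarbonyl pi bond would raise it.

The setting, unless another is named: electronic energy, B3LYP-D3(BJ)/def2-SVP, the gas phase, with a barrier measured from the minimum at the reactant end of the path. The bond orders are of Wiberg's kind, in the IAO basis. Along the path, the bond to read is S7-C2. 23% into the stretch of the path in which the bonds change, the electronic energy at B3LYP-D3(BJ)/def2-SVP in the gas phase stands at 14.1 kcal/mol above the minimum at the reactant end of the path; S7-C2 is 2.16 Å long (bond order 0.80). How far into the stretch does S7-C2 reach the middle of its change? S7-C2 has made half of its change by 55% of the stretch of the path in which the bonds change. Where on the path does the transition state lie? The transition state is reached at 71% of that stretch. For the position of this saddle point, the blind forecast that the transition state would be late holds: judged by how far the bond change has come at the transition state, 73% (under 40% early, over 60% late), the transition state is late; the per cent of the stretch says where it lies on the way, which is another measure.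

How high is that transition state? The saddle point carries a barrier of 32.8 kcal/mol above the minimum at the reactant end of the path, in electronic energy at ωB97M-V/def2-TZVP//B3LYP-D3(BJ)/def2-SVP in the gas phase. Alongside it stands a barrier of 24.4 kcal/mol above the minimum at the reactant end of the path, in electronic energy at B3LYP-D3(BJ)/def2-SVP in the gas phase. The blind forecast of 27.0 kcal/mol for the barrier in electronic energy above the minimum at the reactant end of the path at B3LYP-D3(BJ)/def2-SVP in the gas phase was 2.6 kcal/mol too high. The blind forecast that the path would run in one stage holds: the path runs in one stage.

Beyond the transition state, the bond to read is again S7-C2. 99% into the stretch of the path in which the bonds change, the electronic energy at B3LYP-D3(BJ)/def2-SVP in the gas phase stands at 22.7 kcal/mol above the minimum at the reactant end of the path; S7-C2 is 2.86 Å long (bond order 0.09). The path goes on beyond the point at 99% of that stretch: the energy there is still 5.1 kcal/mol above the minimum at the product end of the path. The calculation gives a 17.6 kcal/mol reaction energy between the minima at the two ends of the path, in electronic energy at B3LYP-D3(BJ)/def2-SVP in the gas phase.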